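What can be said about this barrier before anything is computed for this molecule? Start with the drawings. The reactant is `[H]/[N:8]=[C:6](\C(N)=O)[CH:4](N)[OH:3]`, an open chain. C6 is doubly bonded to N8 and also bears the primary amide group. Its neighbour C4 bears a hydrogen, an amino group and the hydroxyl oxygen O3. The product is `NC(=O)[C:6]1([OH:3])[NH:8][CH:4]1N`. In it C4, C6 and N8 make a ring of three atoms, and O3 now stands on C6.

Reading one drawing against the other gives the list of changes. C4-N8 forms, and that closes the ring. C6-O3 forms, while C4-O3 breaks, so the hydroxyl group moves from one carbon to its neighbour. C6-N8 drops to a single bond. The reacting atoms C4, O3, C6 and N8 form a ring of four atoms at the transition state.

To what family of computed reactions does this change of bonds belong?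

The members of the class share this much: C4-N8 and C6-O3 form, C4-O3 breaks, and C6-N8 changes its bond order, from one reactant molecule, in the RGD1 data set, computed anew at B3LYP-D3(BJ)/def2-SVP. Nothing else is shared by rule. The numbers of the class are counted over 47 of the reactions of this class from the RGD1 data set that we have computed anew, each with a path of our own that joins its two ends.

A card of this sort offers one figure for a newcomer, and the useful thing to ask next is how near such a figure comes to the members it was built from. For the energies that follow, the level is ωB97M-V/def2-TZVP//B3LYP-D3(BJ)/def2-SVP in the gas phase and the energies are given in electronic energy, unless something else is named; a barrier is counted from the minimum at the reactant end of the path. Tested on its own reactions, the card shows a mean absolute error of 12.3 kcal/mol for the card's own estimate of the barrier in electronic energy (the median of the other members), each member left out in turn.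

Where does the anchor lie? The collected calculations give a median barrier of the class of 63.2 kcal/mol in electronic energy above the minimum at the reactant end of the path. Next to it stands a median reaction energy of the class of 21.1 kcal/mol in electronic energy.

What does the card then say for our molecule, and how did that turn out? Here the class card's estimate of 64.5 kcal/mol for the barrier in electronic energy above the minimum at the reactant end of the path at ωB97M-V/def2-TZVP//B3LYP-D3(BJ)/def2-SVP in the gas phase, made without this reaction, came out 15.6 kcal/mol too high.

The molecule's own path was then followed from end to end. The climb to the saddle point comes out as a barrier of 48.9 kcal/mol in electronic energy above the minimum at the reactant end of the path at ωB97M-V/def2-TZVP//B3LYP-D3(BJ)/def2-SVP in the gas phase. Going on to the three-membered ring, the computed path has a reaction energy of 6.7 kcal/mol in electronic energy between the minima at the two ends of the path at ωB97M-V/def2-TZVP//B3LYP-D3(BJ)/def2-SVP in the gas phase.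

How do the three bonds look at the saddle point? The card can be asked about lengths too. For the ring-closing bond, the class card's estimate of 2.18 Å for C4-N8 at the transition state, made without this reaction, came out 0.09 Å too short. For the new bond to oxygen, the class card's estimate of 1.72 Å for C6-O3 at the transition state, made without this reaction, came out 0.02 Å too long. For the bond that oxygen gives up, the class card's estimate of 2.17 Å for C4-O3 at the transition state, made without this reaction, came out 0.11 Å too short. The spread of the card's own transition states is marked by a median C6-O3 length of 1.72 Å at the transition states of the class and a 90th-percentile C6-O3 length of 2.02 Å. The optimised saddle point of this reaction has C4-N8 at 2.27 Å and C6-O3 at 1.70 Å and C4-O3 at 2.28 Å at the transition state.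

How far has the oxygen moved across, and how far has the ring closed? For such statements, bond orders are Wiberg bond orders in the IAO basis, at B3LYP-D3(BJ)/def2-SVP. On the oxygen's two bonds, C4-O3 is further along than C6-O3 at the transition state. As for the ring closure, at the transition state, C4-N8 is less advanced than C6-O3. On the path as a whole, the transition state is central.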